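`CC[C:5](C)=[N+:2]=[N-:8].C[C:6]#[CH:4]>>CC[C@@:5]1(C)[N:2]=[N:8][C:6](C)=[CH:4]1`

`CC[C:5](C)=[N+:2]=[N-:8].c1csc([C:6]#[CH:4])c1>>CC[C@:5]1(C)[N:2]=[N:8][C:6](c2cccs2)=[CH:4]1`

The two reactions shown share their class: either one, taken from left to right as drawn, is a 1,3-dipolar cycloaddition of a diazo compound to an alkyne.

What stays the same is the diazo compound: in the methyl member and in the 2-thienyl member alike, the left-hand side holds one molecule with an ethyl and a methyl group on C5, and C5, N2 and N8 bonded in a chain, with a positive charge on N2 and a negative charge on N8. Beside it stands an alkyne, with the triple bond between C4 and C6 and a hydrogen on C4. Each right-hand side is a single molecule without formal charges, built around a ring of five atoms: C5, N2, N8, C6 and C4, in that sequence. The right-hand side has two bonds that the left-hand side lacks, the same two in both members: C5-C4 forms and N8-C6 forms, and these close the ring. No bond is cut outright, but C5-N2 drops to a single bond and C4-C6 drops to a double bond. The one group that is changed sits on C6: a methyl group in the methyl member, and in the 2-thienyl member a ring of four carbons and one sulfur, joined through the carbon next to sulfur. On each side, that group is bonded directly to C6, an atom whose bonds change: on the left to the alkyne carbon, on the right to the ring carbon between N8 and C4.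

The four reaction energies are electronic energies, computed for the gas phase; both reaction energies are defined alike: the difference between the separate, relaxed molecules of the two sides, with the left-hand side subtracted; the same structures, those optimised at B3LYP-D3(BJ)/def2-SVP, are used at both levels; lower means further towards the negative; at 1.0 kcal/mol or less apart, two reaction energies are too close to call.

The reaction energies at B3LYP-D3(BJ)/def2-SVP are -56.3 kcal/mol (the methyl member) and -58.1 kcal/mol (the 2-thienyl member); the 2-thienyl member's reaction energy is the lower of the two, by 1.8 kcal/mol.

At B3LYP-D3(BJ)/def2-TZVP the methyl member shows a reaction energy of -51.5 kcal/mol, the 2-thienyl member one of -52.8 kcal/mol: a difference of 1.3 kcal/mol, and the 2-thienyl member lies lower.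

Subtracting the methyl member's reaction energy from the 2-thienyl member's gives the energy of a formal exchange: the 2-thienyl member's reaction forwards, the methyl member's backwards.

The shifts from B3LYP-D3(BJ)/def2-SVP to B3LYP-D3(BJ)/def2-TZVP are +4.8 kcal/mol (the methyl member) and +5.3 kcal/mol (the 2-thienyl member): the difference goes from -1.8 kcal/mol to -1.3 kcal/mol, a change of 0.5 kcal/mol.

The count for this class covers 329 pairs built from 315 reactions: this change of level shifts a reaction energy by 5.2 kcal/mol and the difference within a pair by 0.6 kcal/mol, median sizes; in eight pairs out of ten the difference changes by at most 1.2 kcal/mol; a lower member is named at B3LYP-D3(BJ)/def2-SVP in 261 pairs; at B3LYP-D3(BJ)/def2-TZVP that member stays lower in 228, gives way in 3, and the call is too close in 30; that count includes this pair.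

On a further pair from this class, carry the difference at B3LYP-D3(BJ)/def2-SVP over unchanged; eight times out of ten the difference at B3LYP-D3(BJ)/def2-TZVP lies within 1.2 kcal/mol of that; the ranking is kept in 228 of 261 ranked pairs; for a single reaction energy the median shift is 5.2 kcal/mol, two times the difference's 0.6 kcal/mol or more; whether either level is right in itself, these counts do not say.

Held against that rule, this pair's difference changes by 0.5 kcal/mol, within the rule's 1.2 kcal/mol; the 2-thienyl member stays the lower member, at B3LYP-D3(BJ)/def2-SVP and at B3LYP-D3(BJ)/def2-TZVP.

How often such an estimate holds was counted on some computed cases of the class; for further cases it may hold less often.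

B3LYP-D3(BJ)/def2-TZVP puts the reaction energies too high: on the same geometries ωB97M-V/def2-TZVP gives -60.0 kcal/mol for the methyl member and -61.6 kcal/mol for the 2-thienyl member.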